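`C(OC(/C=C/c1n(C(C)C)c2ccc(OC)cc2c1-c1[c:2]([Cl:6])nc2c(n1)cccc2)=O)C.C[NH:9]C`

Two bonds concern you in this step, C2-N9 and C2-Cl6, and here they stand in the reaction as drawn: `C(OC(/C=C/c1n(C(C)C)c2ccc(OC)cc2c1-c1[c:2]([Cl:6])nc2c(n1)cccc2)=O)C.C[NH:9]C>>C(=C\C(OCC)=O)/c1c(c2c(ccc(OC)c2)n1C(C)C)-c1nc2c(cccc2)n[c:2]1[NH+:9](C)C.[Cl-:6]`. Read it from left to right. C2-N9 forms between the ring carbon C2 and the nitrogen N9 of the dimethylamine, and C2-Cl6 breaks, which leaves chloride on its own on the right. On that side N9 carries a formal positive charge and Cl6 a formal negative one. Everything else in the substrate is drawn unchanged.

The change drawn is an attack by a neutral amine at a heteroaryl carbon that carries chlorine.

Now the questions for today. How high is the barrier of this step? What kind of energy does that height belong to? And from where do you count it? You have one saddle point here, and several numbers can be quoted for it, all of them correct.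

Let us fix the convention: gas-phase electronic energy is meant, counted from the separate molecules, unless said otherwise. Both energies and geometries rest on OrbMol v2, which is a neural network potential.

Begin with the bare electronic energy. What height comes out? The calculation puts the step at a 17.7 kcal/mol barrier above the separated molecules, in electronic energy. The path started from one starting conformer.

Next, what changes when you go over to free energy? You need one definition here. Treating the low modes after Grimme means that the entropy of each vibration lies between that of a harmonic oscillator and that of a free rotor, the softer the vibration the closer to the rotor, while zero-point energy and enthalpy stay harmonic. So what does the same saddle point carry now? You read a 32.0 kcal/mol barrier above the isolated molecules, in free energy (298 K, 1 atm, Grimme's treatment of low modes). Free energy in place of electronic energy raises the barrier from the separated molecules by 14.3 kcal/mol.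

Now turn to the zero. What other zero is on offer? The two partners can also be taken as one unit, held in contact. Take that second zero, and you have a 25.6 kcal/mol barrier above the complex of both partners, in electronic energy. From the complex of both partners the electronic barrier is 7.9 kcal/mol higher than from the isolated molecules. The same zero in free energy gives a 27.3 kcal/mol barrier above the two partners' complex, in free energy.

And where does the step lead? This step shows a reaction energy that comes to -12.1 kcal/mol from one end of the path to the other, with the products still together as an ion pair (a count that starts at the reactant complex), in electronic energy. The potential approximates ωB97M-V/def2-TZVPD. To match DFT on similar steps, the energy of the saddle point was lowered by three tenths of a kcal/mol.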